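Start with the groups that sit at the reacting atoms in `C[CH:1]=[N+:7]=[N-:4].CN(C)[C:8]#[N:3]>>CN(C)[C:8]1=[N:3][N:4]=[N:7][C@H:1]1C`.

As drawn, from left to right, this step is a 1,3-dipolar cycloaddition of a diazo compound to a nitrile.

What do you see on the left? The diazo compound `C[CH:1]=[N+:7]=[N-:4]` is built around the chain C1, N7, N4. C1 carries a methyl group and one hydrogen, and a double bond joins it to N7. N7 bears the formal plus charge and is drawn with double bonds to both of its neighbours. N4 stands at the end of the chain with the formal minus charge and carries nothing else.

And the other molecule? The nitrile `CN(C)[C:8]#[N:3]` has a triple bond between C8 and N3. C8 carries a dimethylamino group, and N3 is the bare end of the molecule. This molecule is drawn with no formal charges.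

Which atoms meet? Read the labels across the arrow: they pair the two ends of the chain with the two ends of the triple bond. C1-C8 forms, and N4-N3 forms, so two new bonds appear in this step.

What becomes of the old multiple bonds? C1-N7 drops to a single bond. C8-N3 drops from a triple to a double bond. N7-N4 is drawn as a double bond on both sides of the arrow.

At the saddle point, the reacting atoms form a ring of five atoms.

What is new in the product `C[C@@H:1]1[N:7]=[N:4][N:3]=[C:8]1N(C)C`? It holds a five-membered ring of C1, N7, N4, N3 and C8, and the formal charges of N7 and N4 are gone. C1 is now a stereocentre with its methyl group and hydrogen, and C8 keeps the dimethylamino group beside its double bond to N3.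

Counted from the separated molecules; in this class two molecules meet at the saddle point; all at B3LYP-D3(BJ)/def2-SVP in the gas phase, the geometries and harmonic frequencies too. Added here is the change in zero-point energy, the energy that a molecule's vibrations keep even at absolute zero. 18.3 kcal/mol in electronic energy, 19.8 kcal/mol with zero-point energy: a correction of +1.5 kcal/mol. In the 47 reactions counted for this class the median correction is +1.4 kcal/mol, four in five from +0.9 kcal/mol to +1.8 kcal/mol. Among these reactions a correction of +1.4 kcal/mol brought the electronic barrier to the one with zero-point energy, within a margin of 0.5 kcal/mol, in at least four cases in five. For this reaction the sum is 19.7 kcal/mol, the computed barrier 19.8 kcal/mol: a gap of 0.1 kcal/mol, inside the margin.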